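Notes on `C[C:8]1=[CH:5][C@@H:4]2[N:10]=[N:1][C@@:11]1(CO)[N:9]=[N:3]2>>C[c:8]1[c:11](CO)[n:1][n:10][cH:4][cH:5]1.[N:3]#[N:9]`: C11 carries a hydroxymethyl group and no hydrogen, and its neighbour C8 carries a methyl group, while C4 and its neighbour C5 carry one hydrogen each. The step drawn here, read from left to right, is a retro-Diels-Alder loss of dinitrogen from the bicyclic adduct of an azine and an alkyne.

The reactant is a single bicyclic molecule with C4 and C11 as bridgeheads. Three bridges of two atoms each run between them: C5 and C8, N10 and N1, N3 and N9, and each bridge is drawn with a double bond. The product side has two molecules. One is dinitrogen, built from N3 and N9. The other is a six-membered ring of C4, C5, C8, C11, N1 and N10, with its two ring nitrogens adjacent and the methyl and hydroxymethyl groups on the neighbouring atoms C8 and C11.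

Two bonds break: C11-N9 and N3-C4. No bond forms between atoms that were unbonded in the reactant. N9-N3, drawn double in the reactant, rises to a triple bond in dinitrogen. C11-N1, C4-N10, C11-C8 and C4-C5 are drawn single in the reactant, and N10-N1 and C8-C5 are drawn double; on the product side all six are drawn alike, as bonds of one ring.

The comparison is of electronic energies in the gas phase; reaction energies are differences between the separate, relaxed molecules of the two sides; one set of geometries, optimised at B3LYP-D3(BJ)/def2-SVP, serves both levels. From B3LYP/def2-SVP to B3LYP-D3(BJ)/def2-SVP this step's reaction energy goes from -63.0 kcal/mol to -57.7 kcal/mol: the reaction energy shifts by +5.3 kcal/mol. Over 54 counted steps of this class, shifts run from +5.0 kcal/mol to +5.4 kcal/mol in eight cases of ten, with a median of +5.2 kcal/mol; this step, one of those counted, lies inside that span. Given a further step of the class, the reaction energy at B3LYP-D3(BJ)/def2-SVP is estimated as the one at B3LYP/def2-SVP plus 5.2 kcal/mol; 0.2 kcal/mol is the margin, that span's farthest reach from its median; what the margin covers is the shift's spread among the counted steps, not the error of either level. For this step the rule yields -63.0 kcal/mol plus 5.2 kcal/mol, that is -57.8 kcal/mol; at B3LYP-D3(BJ)/def2-SVP the calculation gives -57.7 kcal/mol; the difference, 0.1 kcal/mol, is inside the margin; the rule aside, 5.3 kcal/mol separates the value at B3LYP/def2-SVP from the value at B3LYP-D3(BJ)/def2-SVP.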